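`C[S@:5](=O)[O:2][CH2:4][C:9](Cc1ccccc1)=[CH2:8]`

What happens to C8-S5 and C4-O2 in `C[S@:5](=O)[O:2][CH2:4][C:9](Cc1ccccc1)=[CH2:8]>>C[S@@:5](=O)([CH2:8][C:9](Cc1ccccc1)=[CH2:4])=[O:2]`?

As drawn, from left to right, this step is a [2,3] rearrangement of an allyl sulfinate to an allyl sulfone.

What sits at the reacting atoms in the reactant? S5 carries a methyl group and a doubly bonded oxygen, and its single bond to O2 links it to the methylene carbon C4. C4 is bonded to C9, and C9 bears a benzyl group and a double bond to the methylene end C8.

Which bonds change? C8-S5 forms, and this new bond joins sulfur to the methylene end. C4-O2 breaks. O2-S5 rises to a double bond. C8-C9 drops to a single bond, and C9-C4 rises to a double bond.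

What do the reacting atoms form at the saddle point? They form a ring of five atoms: S5, O2, C4, C9 and C8.

What is new in the product? S5 now bears two doubly bonded oxygens and a bond to carbon C8, and C4 is now the methylene end of the double bond.

B3LYP-D3(BJ)/def2-SVP, gas phase, for energies, geometries and harmonic frequencies alike; in this class one molecule passes through the saddle point, and both barriers count from the reactant at its lowest located minimum.

The energy that vibrations keep at absolute zero, the zero-point energy, differs between starting point and saddle point: that difference is added to the electronic barrier.

This step has an electronic barrier of 36.3 kcal/mol; with zero-point energy it stands at 35.1 kcal/mol: a correction of -1.2 kcal/mol.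

Counted over 48 of the class's steps, the correction has a median of -1.1 kcal/mol; the middle four fifths reach from -1.4 kcal/mol to -0.9 kcal/mol; the step told here lies inside that range.

With 1.1 kcal/mol taken off, the electronic barrier met the barrier with zero-point energy within 0.3 kcal/mol in at least four of five counted steps; the same serves for a further step of the class.

Here: 35.2 kcal/mol with the median correction, 35.1 kcal/mol by the calculation: 0.1 kcal/mol apart, inside the margin.

How often such an estimate holds was counted on some computed cases of the class; for further cases it may hold less often.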